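Let us begin at the board with what sits on the reacting atoms. In `C[C:1](Cl)=[CH2:3]` C1 carries a methyl group and a chlorine, and C3 is a methylene end of the double bond. In `C1CCC([C:7](=[O:5])[O:4][OH:6])C1` the carbonyl carbon C7 holds the carbonyl oxygen O5 and the peroxy chain through O4, with O6 at its far end and H6 on O6. The molecule also carries a five-membered carbon ring. The step as drawn is `C[C:1](Cl)=[CH2:3].C1CCC([C:7](=[O:5])[O:4][OH:6])C1>>C[C@:1]1(Cl)[CH2:3][O:6]1.C1CCC([C:7]([OH:5])=[O:4])C1`.

As drawn, from left to right, this step is an epoxidation of an alkene by a peracid (the Prilezhaev reaction).

We can read the changes straight off the drawing. C3-O6, C1-O6 and H6-O5 form, while O6-H6 and O6-O4 break. C3-C1 drops to a single bond, C7-O5 drops to a single bond, and O4-C7 rises to a double bond.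

What could be said from these structures alone? The forecaster reasoned that the methyl group would speed the oxygen transfer, and that the chlorine would make the double bond less nucleophilic. The forecaster expected a barrier above that of an alkene with alkyl groups alone. It expected C1-O6 to start forming before O6-O4 stretched appreciably. The forecaster reasoned that O6-O4 would lengthen and the proton would shift only as that attack developed. The forecaster judged that the transition state would be central. It reasoned that the whole change would pass through a single transition state in one stage.

Now we turn to the calculation, and we need two conventions on the board. By bond order is meant the Wiberg bond order in the IAO basis. Unless something else is named, an energy here is an electronic energy at B3LYP-D3(BJ)/def2-SVP in the gas phase and a barrier is counted from the complex of the two partners.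

We look around O6: the point at 4% of the stretch of the path in which the bonds change has an electronic energy at B3LYP-D3(BJ)/def2-SVP in the gas phase of 11.7 kcal/mol above the complex of the two partners, with 2.31 Å for C3-O6 (bond order 0.07), 2.56 Å for C1-O6 (0.04), 1.70 Å for H6-O5 (0.11), 1.00 Å for O6-H6 (0.74), 1.51 Å for O6-O4 (0.89).

Where does the transition state lie? 37% of the stretch of the path in which the bonds change lies before the transition state. Concerning its position, the blind forecast that the transition state would be central does not hold: early or late is judged here by the bond orders: on average the several forming and breaking bonds have come 29% of their way at the transition state (early under 40%, late over 60%), which makes it early; the place on the way, in per cent of the stretch, is a second measure.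

Next we want the height of that saddle point. The climb comes out as a 32.2 kcal/mol barrier at ωB97M-V/def2-TZVP//B3LYP-D3(BJ)/def2-SVP in the gas phase, in electronic energy, above the complex of the two partners. The path's own figure is a 22.6 kcal/mol barrier at B3LYP-D3(BJ)/def2-SVP in the gas phase, in electronic energy, above the complex of the two partners. The blind forecast of 18.0 kcal/mol for the barrier in electronic energy above the complex of the two partners at B3LYP-D3(BJ)/def2-SVP in the gas phase came out 4.6 kcal/mol too low.

Do the bonds change together or one after the other? The blind forecast that C1-O6 would change before O6-O4 along the path does not hold: along the path O6-O4 changes before C1-O6. O6-O4 is half changed at 36% of the stretch of the path in which the bonds change. C1-O6 is half changed at 73% of that stretch. We also ask about the proton, H6. Along the path H6-O5 and O6-H6 change together. Along the path O6-O4 changes before H6-O5.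

The blind forecast that the path would run in one stage holds: the path runs in one stage.

Once more we look around O6, and around H6 as well: the point at 99% of the stretch of the path in which the bonds change has an electronic energy at B3LYP-D3(BJ)/def2-SVP in the gas phase of 23.5 kcal/mol below the complex of the two partners, with 1.40 Å for C3-O6 (bond order 0.96), 1.72 Å for C1-O6 (0.76), 1.00 Å for H6-O5 (0.71), 1.63 Å for O6-H6 (0.14), 2.40 Å for O6-O4 (0.02).

The path goes on beyond the point at 99% of that stretch: the energy there is still 29.5 kcal/mol above the minimum at the product end of the path. Overall we have a -53.0 kcal/mol reaction energy at B3LYP-D3(BJ)/def2-SVP in the gas phase, in electronic energy, between the minima at the two ends of the path.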